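`C[CH2:8][CH2:1][C:9](=O)ON`

Let us start at the board with the bonds. C9-H8 forms. C8-H8 breaks, and C1-C9 breaks. That leaves C1-C8, which rises to a double bond. We write the whole step as `C[CH2:8][CH2:1][C:9](=O)ON>>C[CH:8]=[CH2:1].NO[CH:9]=O`.

Now we read the starting molecule, `C[CH2:8][CH2:1][C:9](=O)ON`. C9 is the carbonyl carbon of the ester group, and it carries the oxygen that bears the amino group. C1 is the methylene next to it. C8 is the following carbon of the chain; it holds H8 and the terminal methyl group. So the hydrogen that moves stands two carbons away from the carbon that receives it, and the carbon in between is the one that lets C9 go. One fragment leaves as propene, `[CH2:1]=[CH:8]C`. The other fragment, `NO[CH:9]=O`, keeps the carbonyl group, the oxygen and the nitrogen, and now has the former H8 on C9.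

We count the reacting atoms: C9, C1, C8 and H8. At the saddle point these form a ring of four atoms. The saddle point and the minima on both sides of it were optimised at B3LYP-D3(BJ)/def2-SVP; every other level we write up is a single point on those structures.

What is open? How high is the barrier for this step? And what does the number do when we go from the level of the geometries to one of the other levels?

Before any energy is written on the board, we fix our convention: energies are given in electronic energy at B3LYP-D3(BJ)/def2-SVP in the gas phase, unless something else is named, and a barrier is counted from the minimum at the reactant end of the path.

We take the shifts and then the barriers, and we begin with the dispersion term. For this saddle point, at B3LYP-D3(BJ)/def2-SVP, in electronic energy, the D3(BJ) dispersion term moves the barrier, counted from the minimum at the reactant end of the path, by 0.6 kcal/mol, which counts as about the same.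

Next in our order of levels comes a different functional with a different basis set. Here in electronic energy in the gas phase, the change from B3LYP-D3(BJ)/def2-SVP to M06-2X/def2-TZVP//B3LYP-D3(BJ)/def2-SVP moves the barrier, counted from the minimum at the reactant end of the path, by 0.0 kcal/mol, which counts as about the same.

Then the remaining level on our list. For it, in electronic energy in the gas phase, the change from B3LYP-D3(BJ)/def2-SVP to ωB97M-V/def2-TZVP//B3LYP-D3(BJ)/def2-SVP moves the barrier, counted from the minimum at the reactant end of the path, by 0.6 kcal/mol, which counts as about the same.

Now we write the barriers themselves on the board for this one step: with the saddle point and the minima on both sides kept as optimised at B3LYP-D3(BJ)/def2-SVP, the barrier in electronic energy above the minimum at the reactant end of the path in the gas phase comes to 96.5 kcal/mol at B3LYP-D3(BJ)/def2-SVP, 97.1 kcal/mol at B3LYP/def2-SVP, 96.6 kcal/mol at M06-2X/def2-TZVP and 97.2 kcal/mol at ωB97M-V/def2-TZVP.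

The reaction energies get their own corner of the board, and we take the levels one at a time. Our computed starting value is a 33.2 kcal/mol reaction energy in electronic energy between the minima at the two ends of the path at B3LYP-D3(BJ)/def2-SVP in the gas phase. With the dispersion term left out we write a 33.1 kcal/mol reaction energy in electronic energy between the minima at the two ends of the path at B3LYP/def2-SVP//B3LYP-D3(BJ)/def2-SVP in the gas phase. The next entry is a 32.1 kcal/mol reaction energy in electronic energy between the minima at the two ends of the path at M06-2X/def2-TZVP//B3LYP-D3(BJ)/def2-SVP in the gas phase. The final entry in that corner is a 32.7 kcal/mol reaction energy in electronic energy between the minima at the two ends of the path at ωB97M-V/def2-TZVP//B3LYP-D3(BJ)/def2-SVP in the gas phase.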